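What can be read off the drawings alone? The acid `C[C:8](=[O:5])O` has its reacting carbon C8 bonded to a methyl group, a hydroxyl group and the doubly bonded oxygen O5. The enol `C/[CH:4]=[CH:2]\O` has C2 carrying a hydroxyl group and C4 carrying a methyl group, with a double bond drawn between C2 and C4. In the product `C[CH:4]1[CH:2](O)[O:5][C:8]1(C)O` these four atoms make up a four-membered ring. The new bonds are C8-C4 and O5-C2. The bond C2-C4 drops to a single bond, and C8-O5 drops to a single bond as well.

What would one expect without any number? The forecaster reasoned that a closure of both new bonds in step should be unfavourable, so that the path should be polar and uneven. It reasoned that C4 should be the electron-rich end of the enol and C8 the electrophilic site of the acid, so that C4 should attack C8 at the start. Negative charge was expected to gather on O5, and C2 was expected to become a cationic centre supported by its hydroxyl group. The forecaster thought that O5 would close onto C2 only afterwards, beyond the saddle point, which should give the path two stages. It also expected a late transition state. The forecaster argued that the hydroxyl group on C8 should dampen the carbonyl carbon, and that neutral partners with no catalyst should pay for the carbon-carbon bond. It expected that the small ring of the product would supply no great driving force, so that the barrier should be high.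

Before any figure can be weighed, what do the figures mean? On the energies, the level is B3LYP-D3(BJ)/def2-SVP in the gas phase and the energies are given in electronic energy, unless something else is named; a barrier is counted from the complex of the two partners. On the bonds, charges are IAO charges and bond orders are Wiberg bond orders in the IAO basis.

Where do the four ring atoms stand near the reactant end of the stretch? There, 4% into the stretch of the path in which the bonds change, the electronic energy at B3LYP-D3(BJ)/def2-SVP in the gas phase stands at 34.8 kcal/mol above the complex of the two partners; C8-C4 is 2.26 Å long (bond order 0.09), O5-C2 is 2.33 Å long (0.03).

How high is the top of the path? The calculation finds a 61.0 kcal/mol barrier in electronic energy above the complex of the two partners at B3LYP-D3(BJ)/def2-SVP in the gas phase. A second level, applied to the same geometry, yields a 58.7 kcal/mol barrier in electronic energy above the complex of the two partners at ωB97M-V/def2-TZVP//B3LYP-D3(BJ)/def2-SVP in the gas phase. On the height: the blind forecast of 34.0 kcal/mol for the barrier in electronic energy above the complex of the two partners at B3LYP-D3(BJ)/def2-SVP in the gas phase came out 27.0 kcal/mol too low.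

Where along the stretch does that top lie? In the calculation the transition state comes at 41% of the stretch of the path in which the bonds change. The blind forecast that the transition state would be late does not hold: judged by how far the bond changes have come, the transition state is central.

What is known of each new bond separately? At the saddle point itself, C8-C4 is further along than O5-C2 at the transition state. For the carbon-carbon bond, C8-C4 reaches half of its change at 39% of the stretch of the path in which the bonds change; for the carbon-oxygen bond, O5-C2 reaches half of its change at 55% of that stretch. As for the sequence, the blind forecast that C8-C4 would change before O5-C2 along the path has the numbers leaning in its favour: they put C8-C4 ahead, though not by enough on every measure for a firm call.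

Does the path divide into parts? The forecast that the path would run in two stages does not hold: the path has a single stage.

What remains to be looked at is the ring toward the product end, with both new contacts and the energy: 76% into the stretch of the path in which the bonds change, the electronic energy at B3LYP-D3(BJ)/def2-SVP in the gas phase stands at 39.2 kcal/mol above the complex of the two partners; C8-C4 is 1.61 Å long (bond order 0.90), O5-C2 is 1.84 Å long (0.69).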